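`COC/[CH:6]=[CH:2]/[CH:5]=[CH2:4].C=C[CH:3]=[O:7]`

Two bonds have to be made in this reaction: C6-C3 forms between one end of a diene and a carbonyl carbon, and C4-O7 forms between the other end of that diene and the carbonyl oxygen. No bond breaks outright; C6-C2 drops to a single bond, C5-C4 drops to a single bond, C3-O7 drops to a single bond, and C2-C5 rises to a double bond.

The four carbons C4, C5, C2 and C6 make up the open-chain diene `COC/[CH:6]=[CH:2]/[CH:5]=[CH2:4]`. Its C4 end is an unsubstituted methylene, and its C6 end carries one hydrogen and a methoxymethyl group, joined through that group's methylene carbon. The double bond at C6 is drawn with the E geometry.

The second molecule is acrolein, `C=C[CH:3]=[O:7]`. Its aldehyde carbon C3 carries one hydrogen and a vinyl group, and O7 is the aldehyde oxygen, with no substituent. One new bond therefore joins the substituted atoms and the other joins the unsubstituted atoms: the methoxymethyl group stands on C6 and the vinyl group on C3, while C4 and O7 carry neither.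

The product is `C=C[C@@H:3]1[C@@H:6](COC)[CH:2]=[CH:5][CH2:4][O:7]1`, a dihydropyran: a six-membered ring of five carbons and one oxygen, running O7, C3, C6, C2, C5, C4 and back to O7. The vinyl group ends up on C3, the ring carbon next to O7, with its own carbon-carbon double bond intact as drawn. The methoxymethyl group ends up on C6, the neighbouring ring carbon. C4 is now a ring methylene bonded to O7, and the one ring double bond lies between C2 and C5. C3 and C6 are both stereocentres in the product as drawn. The reaction is taken along its exo path, and at the transition state the reacting atoms form a ring of six atoms.

A card of this reaction's class is counted over 36 reactions that we have computed ourselves, each with a path that joins its two ends; each is, as drawn, a hetero-Diels-Alder reaction of a diene with a heterodienophile; all of them are computed here along the path that takes the exo approach, and pair butadiene or a 1-substituted open-chain diene with an aliphatic aldehyde. The level is ωB97M-V/def2-TZVP//B3LYP-D3(BJ)/def2-SVP in the gas phase, the energies are electronic, and a barrier counts from the separated molecules. The card's barriers have a median of 27.4 kcal/mol; eight of ten lie between 21.1 kcal/mol and 30.8 kcal/mol. As an estimate for a member left out, the median of the others has a mean absolute error of 2.8 kcal/mol; for 50% of the members it lies within two kcal/mol. Made without this reaction, the estimate is 27.5 kcal/mol. Its calculated barrier is 27.1 kcal/mol. That lies inside the span of the card's middle eight tenths. The estimate is 0.4 kcal/mol too high; this miss is smaller than the card's mean error, 2.8 kcal/mol. At the saddle point, C6-C3 measures 2.00 Å to 2.19 Å in eight of ten of the card's reactions, 2.08 Å by the card's estimate and 2.17 Å in the calculation; C4-O7 measures 1.87 Å to 2.05 Å in eight of ten of the card's reactions, 1.99 Å by the card's estimate and 1.91 Å in the calculation. As judged by how far its bonds have changed, the saddle point is central.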